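`C[C@H:6]1[CH:4]=[CH:2][CH2:5][O:1][S@@:8]1=O`

A methyl group sits on C6, right next to S8. C5 is a methylene bonded to the ring oxygen O1. C4 and C2 carry the ring double bond, and S8 holds a second oxygen outside the ring. Counting round gives a ring of six atoms: C6, C4, C2, C5, O1 and S8.

The step as drawn: `C[C@H:6]1[CH:4]=[CH:2][CH2:5][O:1][S@@:8]1=O>>C/[CH:6]=[CH:4]\[CH:2]=[CH2:5].O=[S:8]=[O:1]`.

The step drawn here, read from left to right, is a retro-hetero-Diels-Alder loss of sulfur dioxide from a sultine to a diene.

Comparing the two sides, C6-S8 breaks and C5-O1 breaks. C6-C4 rises to a double bond, C2-C5 rises to a double bond, and C4-C2 drops to a single bond. O1-S8 gains double-bond character, and the methyl group ends up on the C6 end of the diene.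

From these structures the forecaster reasoned that the two ring bonds to sulfur and oxygen were comparatively weak. It expected the release of a small stable gas molecule and a conjugated diene to be a strong driver, so the step should give off energy overall. It thought the net loss of bonds would keep that amount moderate. The forecaster expected a thermally accessible barrier. It reasoned that the ring oxygen would lend the departing fragment only limited stabilization.

Time to look at the saddle point. Barriers are counted from the reactant at its lowest located minimum; unless something else is named they are given in electronic energy, in the gas phase, at ωB97M-V/def2-TZVP//B3LYP-D3(BJ)/def2-SVP. The transition state computed for this step is the endo one.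

For this sultine the calculation gives a barrier in electronic energy above the reactant at its lowest located minimum at ωB97M-V/def2-TZVP//B3LYP-D3(BJ)/def2-SVP in the gas phase that comes to 30.3 kcal/mol. The blind forecast of 33.0 kcal/mol for the barrier in electronic energy above the reactant at its lowest located minimum at ωB97M-V/def2-TZVP//B3LYP-D3(BJ)/def2-SVP in the gas phase was 2.7 kcal/mol too high.

Now through the kinds of energy, one at a time. Zero-point energy brings us to a barrier in electronic energy with zero-point energy above the reactant at its lowest located minimum at ωB97M-V/def2-TZVP//B3LYP-D3(BJ)/def2-SVP in the gas phase that comes to 28.5 kcal/mol. Enthalpy is next, with a barrier in enthalpy above the reactant at its lowest located minimum at ωB97M-V/def2-TZVP//B3LYP-D3(BJ)/def2-SVP in the gas phase that comes to 28.8 kcal/mol.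

The free energy of activation is the difference in free energy between the saddle point and the reactant.

The harmonic treatment yields a barrier in free energy (harmonic, 1 atm) above the reactant at its lowest located minimum at ωB97M-V/def2-TZVP//B3LYP-D3(BJ)/def2-SVP in the gas phase that comes to 28.0 kcal/mol. Treating the low modes after Grimme yields a barrier in free energy (low modes after Grimme, 1 atm) above the reactant at its lowest located minimum at ωB97M-V/def2-TZVP//B3LYP-D3(BJ)/def2-SVP in the gas phase that comes to 28.1 kcal/mol. With the standard state changed, the harmonic treatment has a barrier in free energy (harmonic, 1 M) above the reactant at its lowest located minimum at ωB97M-V/def2-TZVP//B3LYP-D3(BJ)/def2-SVP in the gas phase that comes to 28.0 kcal/mol. The low-mode treatment in that standard state has a barrier in free energy (low modes after Grimme, 1 M) above the reactant at its lowest located minimum at ωB97M-V/def2-TZVP//B3LYP-D3(BJ)/def2-SVP in the gas phase that comes to 28.1 kcal/mol.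

Where does the count begin? The minimum at the reactant end of the path serves as a second starting point, with a barrier in electronic energy above the minimum at the reactant end of the path at ωB97M-V/def2-TZVP//B3LYP-D3(BJ)/def2-SVP in the gas phase that comes to 30.3 kcal/mol.

Last, where the step leads. The path ends with a reaction energy in electronic energy between the minima at the two ends of the path at ωB97M-V/def2-TZVP//B3LYP-D3(BJ)/def2-SVP in the gas phase that comes to 6.7 kcal/mol. The same pair of minima shows a reaction energy in electronic energy between the minima at the two ends of the path at B3LYP-D3(BJ)/def2-SVP in the gas phase that comes to 8.3 kcal/mol. The relaxed products have a reaction energy in electronic energy between the separate, relaxed molecules of the two sides at ωB97M-V/def2-TZVP//B3LYP-D3(BJ)/def2-SVP in the gas phase that comes to 9.2 kcal/mol. The blind forecast of -8.0 kcal/mol for the reaction energy in electronic energy between the separate, relaxed molecules of the two sides at ωB97M-V/def2-TZVP//B3LYP-D3(BJ)/def2-SVP in the gas phase was 17.2 kcal/mol too low.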